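`C[C:1](C[C:6](C)(O)[CH:7]=O)=[CH2:4]`

Begin with the ring of atoms in which the bonds change: at the saddle point the four reacting atoms C1, C4, C7 and C6 make up that ring, and you find them in this reaction: `C[C:1](C[C:6](C)(O)[CH:7]=O)=[CH2:4]>>C[C:1]1([CH2:4][CH:7]=O)C[C:6]1(C)O`. The bonds that change in this step: two carbon-carbon bonds form, a carbon-carbon bond breaks and a carbon-carbon double bond becomes a single bond; the members of its class, steps that start from one molecule, drawn from a public data set and recomputed here, share this pattern. For the class it counts which bonds change and which of them share an atom, nothing else in the molecule; no member has more than 10 non-hydrogen atoms.

What is the starting molecule? It is an open carbon chain with an alkene at one end and an aldehyde at the other. C1 bears a methyl group, a double bond to the terminal methylene C4, and a methylene link that runs to C6. What sits at C6? A methyl group, a hydroxyl group, that methylene link and the aldehyde carbon C7, which carries its hydrogen and its oxygen. Which bonds change, then? C6-C7 breaks, and the aldehyde carbon parts from C6. C7-C4 forms, and the aldehyde carbon now stands on the former methylene end. C6-C1 forms, and C1-C4 drops to a single bond. What is new in the product? A three-membered carbon ring of C1, C6 and the methylene link. C1 now bears a methyl group and an arm through C4 that ends in the aldehyde, and C6 bears a methyl group and a hydroxyl group.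

Both barriers count from the minimum at the reactant end of the path, at B3LYP-D3(BJ)/def2-SVP in the gas phase, with geometries and harmonic frequencies of that level; in this class one molecule passes through the saddle point. Vibrations keep half a quantum each even at absolute zero: the zero-point energy; its change on the way to the saddle point goes into the barrier. This step's barrier is 58.3 kcal/mol in electronic energy and 56.9 kcal/mol with zero-point energy: a correction of -1.4 kcal/mol. 257 steps counted for the class: a median correction of -2.0 kcal/mol, four in five between -3.1 kcal/mol and -1.3 kcal/mol; this step's correction lies inside that range. For a further step of the class: its electronic barrier less 2.0 kcal/mol, margin 1.1 kcal/mol: enough in at least four of five counted steps. For this step the median correction gives 56.3 kcal/mol, the computed barrier 56.9 kcal/mol: a gap of 0.6 kcal/mol, inside the margin.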